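Three groups stand on or next to the reacting atoms in `C[C:4]1=[C:1](c2ccc(Cl)cc2)[N:6](C)[C:8](=[O:2])[C:3]1=O>>C[C:4](/[C:1](c1ccc(Cl)cc1)=[N:6]/C)=[C:3]=O.[C-:8]#[O+:2]`: a methyl group on C4, a phenyl ring bearing chlorine at its para position on C1, and a methyl group on N6.

As drawn, from left to right, this step is a loss of carbon monoxide from a pyrrole-2,3-dione to an imidoylketene.

The core of the molecule on the left is a single ring of five atoms, four of them carbon and one nitrogen. In that ring C4 carries a double bond to C1, C1 a single bond to N6, N6 a single bond to C8, C8 a single bond to C3, and C3 a single bond to C4. C8 and C3 are neighbouring carbonyl carbons: O2 is double-bonded to C8, and an unlabelled oxygen is double-bonded to C3.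

The right side holds two molecules. One is carbon monoxide, made of C8 and O2 alone, drawn with a triple bond, a formal negative charge on C8 and a formal positive charge on O2. The other has no five-membered ring, and its only ring is the phenyl ring bearing chlorine.

Two bonds break: N6-C8 and C8-C3. No pair of atoms unbonded on the left is bonded on the right. N6-C1 rises to a double bond, and the neighbours of N6 are then C1 and its methyl group. C3-C4 rises to a double bond, and C3 then has C4 on one side and its oxygen on the other, each by a double bond. C4-C1 drops to a single bond. C8-O2 rises to a triple bond.

One set of geometries, optimised at B3LYP-D3(BJ)/def2-SVP, serves both levels; each reaction energy is taken between the separate, relaxed molecules of the two sides; all energies are electronic energies in the gas phase. This step's reaction energy reads 42.9 kcal/mol at B3LYP-D3(BJ)/def2-SVP and 33.6 kcal/mol at B3LYP-D3(BJ)/def2-TZVP: the reaction energy shifts by -9.3 kcal/mol. For this class (226 counted steps), the median shift is -9.1 kcal/mol and eight of ten fall between -9.6 kcal/mol and -8.5 kcal/mol; this step is among those counted and lies inside that span. As to a further step of the class, its reaction energy at B3LYP-D3(BJ)/def2-SVP less 9.1 kcal/mol stands for the one at B3LYP-D3(BJ)/def2-TZVP, usually to within 0.6 kcal/mol, as far as that span reaches from the median; such a margin covers the move from one level to the other and says nothing of the error left at the second. Worked on this step, 42.9 kcal/mol less 9.1 kcal/mol makes 33.8 kcal/mol; the calculation at B3LYP-D3(BJ)/def2-TZVP has 33.6 kcal/mol; 0.2 kcal/mol apart, inside the margin.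

How often such an estimate holds was counted on some computed cases of the class; for further cases it may hold less often.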